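What sits on or next to the reacting atoms in `O=c1o[cH:5][cH:9][cH:6][cH:4]1.CCOC(=O)/[CH:1]=[CH:8]/C>>CCOC(=O)[C@H:1]1[C@H:5]2OC(=O)[C@H:4]([CH:6]=[CH:9]2)[C@@H:8]1C`? Start with the left side, where you have two partners. In `O=c1o[cH:5][cH:9][cH:6][cH:4]1`, a six-membered ring, C5 carries the ring oxygen and C4 carries the ring carbonyl carbon, and each of them has one hydrogen. In `CCOC(=O)/[CH:1]=[CH:8]/C`, C1 carries the ethyl ester group and C8 carries a methyl group, again with one hydrogen on each. As drawn, from left to right, this step is a Diels-Alder reaction of a 2-pyrone with an alkene.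

Which atoms of the ring take part? Write the ring with double bonds at C5-C9 and C4-C6 and a single bond at C6-C9, and you see a chain of four carbons with C5 and C4 at its ends. Which bonds are new? Two bonds form, C4-C8 and C5-C1, so the ring carbon beside the carbonyl joins the methyl-bearing carbon, and the ring carbon beside the oxygen joins the ester-bearing carbon. And the double bonds? C8-C1 drops to a single bond, as do C9-C5 and C4-C6, and C6-C9 rises to a double bond. What is new in `CCOC(=O)[C@H:1]1[C@H:5]2OC(=O)[C@H:4]([CH:6]=[CH:9]2)[C@@H:8]1C`? You now have a six-membered carbon ring, bridged across by the oxygen and the carbonyl carbon of the old ring. Each of C1, C5, C4 and C8 is now a stereocentre bearing one hydrogen.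

Barriers from the separated molecules, in electronic energy, in the gas phase, on geometries optimised at B3LYP-D3(BJ)/def2-SVP. Between B3LYP-D3(BJ)/def2-SVP and B3LYP-D3(BJ)/def2-TZVP this step's barrier moves by +5.8 kcal/mol: from 13.8 kcal/mol to 19.6 kcal/mol. That move has a median of +4.8 kcal/mol in its class (180 steps computed alike) and runs from +4.0 kcal/mol to +6.1 kcal/mol in eight of ten: this step lies inside that span. The barrier at B3LYP-D3(BJ)/def2-TZVP of a next step computed alike is estimated by its barrier at B3LYP-D3(BJ)/def2-SVP with the class's median added, give or take 1.3 kcal/mol: it held in eight of ten or more of these steps. Left as it stands, this step's 13.8 kcal/mol at B3LYP-D3(BJ)/def2-SVP lies 5.8 kcal/mol from its barrier at B3LYP-D3(BJ)/def2-TZVP; once the median is added the distance is 1.0 kcal/mol (the sum: 18.6 kcal/mol): within the allowance. This step is one of the 180 steps counted.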